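The forecaster could see the drawn structures, the bonds that change, the level and the medium, and it could see no number of the calculation. The step as drawn is `CC[CH:2]=[N+:5]=[N-:1].O=C(C(F)(F)F)[C:7]1=[CH:4]CCC1>>CC[C@@H:2]1[N:5]=[N:1][C@@:7]2(C(=O)C(F)(F)F)CCC[C@@H:4]12`. The step drawn here, read from left to right, is a 1,3-dipolar cycloaddition of a diazo compound to an alkene. Partner A is `CC[CH:2]=[N+:5]=[N-:1]`, which bears N1, C2 and N5, and partner B is `O=C([C:7]1=[CH:4]CCC1)C(F)(F)F`, which bears C4 and C7.

In partner A, C2 carries an ethyl group and one hydrogen and is bonded to N5, which carries the formal positive charge; N1 stands at the end of the chain with the formal negative charge. Partner B is a five-membered carbon ring with a double bond between C4 and C7. C4 carries one hydrogen, and C7 carries a carbonyl group that bears a trifluoromethyl group. Two bonds form, C2-C4 and N1-C7. C4-C7 drops to a single bond, and C2-N5 drops to a single bond. The product holds a new five-membered ring of C2, N5, N1, C7 and C4, fused to the carbon ring of partner B, with N5 and N1 joined by a double bond.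

The forecaster reasoned that the ethyl group would make C2 the nucleophilic end of the dipole. It reasoned that the ketone on C7 would pull electron density out of the alkene and leave C4 as the electrophilic site. The pairing of C2 with C4 should therefore dominate. The forecaster expected the C2-C4 distance to be clearly shorter than the N1-C7 distance at the transition state. N1 should catch up with C7 only later along the path. A strongly activating acceptor on the alkene and a donor-substituted diazo compound should give a small frontier orbital gap, and that gap should keep the activation enthalpy down. The forecaster concluded that an asynchronous, exothermic addition of this kind would have an early transition state.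

The calculation locates a saddle point with a single imaginary frequency of 354i cm-1. The path runs in one stage. The optimised structure has a C2-C4 distance of 2.14 Å at the transition state. The forecast of 2.20 Å for C2-C4 proved 0.06 Å too long, which counts as a hit. The second forming bond stands at an N1-C7 distance of 2.55 Å. The forecast of 2.75 Å for N1-C7 proved 0.20 Å too long. The product end of the path has a C2-C4 distance of 1.54 Å at the product end of the path and an N1-C7 distance of 1.53 Å.

The next question is how far the bonding has moved at the saddle point. By bond order is meant the Wiberg bond order in the IAO basis, by charge the IAO charge, at B3LYP-D3(BJ)/def2-SVP. The forming bonds show a C2-C4 bond order of 0.40 at the transition state and an N1-C7 bond order of 0.16. The bonds of the reacting chain and the ring show a C2-N5 bond order of 1.25, a C4-C7 bond order of 1.43 and an N5-N1 bond order of 2.35. C2-C4 stands at 39% of its change in bond order, and N1-C7 stands at 16% of its change in bond order. On average the two forming bonds stand at 28% of their change in bond order. The same structure has a synchronicity of 0.58 at the transition state. The blind forecast that the transition state would be early holds: the saddle point is early. At the transition state, C2-C4 is further along than N1-C7. Along the path C2-C4 changes before N1-C7. In the motion across the saddle point, of the stretching of the two forming bonds in the imaginary mode, C2-C4 makes up 72%.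

What passes between the two molecules comes next. Partner A has given up 0.23 e of charge at the transition state, and partner B has taken up 0.23 e of charge at the transition state. In the frontier orbitals, the gap from the HOMO of partner A to the LUMO of partner B at B3LYP-D3(BJ)/def2-SVP, 3.4 eV, is smaller than the gap from the HOMO of partner B to the LUMO of partner A at B3LYP-D3(BJ)/def2-SVP, 6.2 eV.

That leaves the energies. Unless something else is named, barriers are counted from the separated molecules and given in enthalpy, in the gas phase, at ωB97M-V/def2-TZVP//B3LYP-D3(BJ)/def2-SVP. Reaching the saddle point puts a cost on each partner: the electronic distortion energy of partner A at B3LYP-D3(BJ)/def2-SVP in the gas phase, 12.3 kcal/mol, is larger than that of partner B, 8.9 kcal/mol. Opposite these costs stands an electronic interaction energy of -20.8 kcal/mol between the two distorted partners at the transition state at B3LYP-D3(BJ)/def2-SVP in the gas phase. The step as a whole comes with a reaction energy of -35.8 kcal/mol at ωB97M-V/def2-TZVP//B3LYP-D3(BJ)/def2-SVP in the gas phase, in enthalpy, between the separate, relaxed molecules of the two sides. For the climb itself, the calculation arrives at a 5.8 kcal/mol barrier at ωB97M-V/def2-TZVP//B3LYP-D3(BJ)/def2-SVP in the gas phase, in enthalpy, above the separated molecules. The blind forecast of 9.5 kcal/mol for the barrier in enthalpy above the separated molecules at ωB97M-V/def2-TZVP//B3LYP-D3(BJ)/def2-SVP in the gas phase proved 3.7 kcal/mol too high.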